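I take the step as drawn: `FC(F)/[N:9]=[CH:7]/[C:3]1=[C:8]([CH3:6])CCC1>>FC(F)[NH:9]/[CH:7]=[C:3]1/CCC[C:8]1=[CH2:6]`. The forecaster thought of a hydrogen travelling along a conjugated chain. The step drawn here, read from left to right, is a [1,5] sigmatropic shift of hydrogen from a methyl group, cis to the imine carbon and facing the lone pair of nitrogen, to the nitrogen of a 1-azadiene, giving a dienamine.

I read the atoms one at a time. C6 is a methyl carbon on C8. C8 belongs to a five-membered ring and is double-bonded to C3. C3 carries C7, and C7 is double-bonded to N9. N9 carries the difluoromethyl group. H6 starts on C6 and ends on N9. So H6-C6 breaks and H6-N9 forms. C6-C8 rises to a double bond. C8-C3 drops to a single bond. C3-C7 rises to a double bond. C7-N9 drops to a single bond. The ring stays intact. On the right, C6 is an exocyclic methylene carbon on C8, and N9 carries the former H6 and the difluoromethyl group. That is my reading of the drawing, and I commit to it.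

Now the forecast. The forecaster argued that the difluoromethyl group would make N9 a poorer acceptor of hydrogen. The forecaster reasoned that breaking a carbon-hydrogen bond at a weakly activated methyl group should be costly. The forecaster expected the product to lie uphill of the reactant. It reasoned that a conjugated imine would be traded for a cross-conjugated dienamine, a mistaken premise, since this dienamine is linearly conjugated. The forecaster concluded that these costs should all go into the barrier. An uphill step should also have its transition state displaced toward the product. The forecaster pictured that transition state as late. H6-C6 was expected to be strongly stretched, and H6-N9 was expected to be already short.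

I turn to the calculation, energies at the start. Unless something else is named, an energy here is a free energy (harmonic, 1 M) at ωB97X-D/def2-SVP on geometries from B3LYP-D3(BJ)/def2-SVP in the gas phase and a barrier is counted from the reactant at its lowest located minimum. For the two ends of the step, the calculation reports a reaction energy of 6.5 kcal/mol in free energy (harmonic, 1 M) between the reactant and the product, each at its lowest located minimum at ωB97X-D/def2-SVP//B3LYP-D3(BJ)/def2-SVP in the gas phase. The climb itself comes out as a 28.1 kcal/mol barrier in free energy (harmonic, 1 M) above the reactant at its lowest located minimum at ωB97X-D/def2-SVP//B3LYP-D3(BJ)/def2-SVP in the gas phase. The blind forecast of 38.0 kcal/mol for the barrier in free energy (harmonic, 1 M) above the reactant at its lowest located minimum at ωB97X-D/def2-SVP//B3LYP-D3(BJ)/def2-SVP in the gas phase was 9.9 kcal/mol too high.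

I ask about the shape of the path. The path has a single stage.

Now the geometry, carbon side. The path opens with H6-C6 at 1.10 Å at the reactant end of the path. Next comes H6-C6 at 1.41 Å at the transition state. The forecast of 1.42 Å for H6-C6 was 0.01 Å too long, which counts as a hit.

I move to the nitrogen side. The optimised structure has H6-N9 at 1.33 Å. The forecast of 1.27 Å for H6-N9 was 0.06 Å too short, which counts as a hit. The path closes with H6-N9 at 1.02 Å at the product end of the path.

Lengths are settled, so I go to the electrons. By bond order is meant the Wiberg bond order in the IAO basis, by charge the IAO charge, at B3LYP-D3(BJ)/def2-SVP. The moving atom starts with a charge of 0.17 e on H6 at the reactant end of the path. At the saddle point I read a charge of 0.22 e on H6 at the transition state. The methyl carbon starts with a charge of -0.40 e on C6 at the reactant end of the path. The saddle point then has a charge of -0.45 e on C6 at the transition state.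

I stay at that structure for the bonds. The two bonds to the moving atom show H6-C6 with a bond order of 0.44 and H6-N9 with a bond order of 0.44. On the ring side of the chain I read C6-C8 with a bond order of 1.36 and C8-C3 with a bond order of 1.37. Toward nitrogen I read C3-C7 with a bond order of 1.39 and C7-N9 with a bond order of 1.43.

Now I measure progress. H6-C6 has made 54% of its change in bond order. H6-N9 has made 50% of its change in bond order. On average the two forming and breaking bonds stand at 52% of their change in bond order. The shift runs with a synchronicity of 0.96 at the transition state.

One question remains, the position of the saddle point on the path. The blind forecast that the transition state would be late does not hold: the saddle point is central.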